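A: On seeing `N#CC[C@@H:2]1[CH:6]=[CH:9][CH2:4][N:1]=[N:5]1`, the forecaster thought of a ring opening in which both bonds beside the azo unit would let go in one motion. The six-membered ring contains C2, C6, C9, C4, N1 and N5. C2-N5 breaks and C4-N1 breaks, which leaves the diene `C=C/C=C\CC#N` and dinitrogen `N#N`.

B: What did it make of the two ends? C2 carries the cyanomethyl group, and C4 is a plain methylene.

A: The forecaster reasoned that the substituent could steady developing radical or allylic character at C2. It expected the substituted end to run ahead, so that C2-N5 would be the longer of the two breaking bonds at the saddle point.

B: And where on the path would the saddle point lie?

A: The forecaster argued that dinitrogen is a very stable leaving fragment and that the diene would profit from conjugation. With such a driving force it expected an early transition state, and both breaking bonds should then be stretched only moderately.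

B: How did it arrive at a barrier?

A: The forecaster judged that the cost would be mainly that of stretching two carbon-nitrogen single bonds while the products' new multiple bonds are still undeveloped. It mistakenly thought that such extrusions would need moderately elevated temperature, and the guessed barrier was set accordingly; rings of this kind are in fact known to lose dinitrogen at or below room temperature.

B: Then to the geometry. Where do the two bonds start from?

A: The optimised ring has C2-N5 measuring 1.50 Å at the reactant end of the path and C4-N1 measuring 1.49 Å. At the saddle point the calculation finds C2-N5 measuring 1.86 Å at the transition state. For the substituted end, the forecast of 2.15 Å for C2-N5 was 0.29 Å too long.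

B: And the methylene end?

A: There the structure shows C4-N1 measuring 1.85 Å. The forecast of 2.05 Å for C4-N1 was 0.20 Å too long.

B: Lengths are one scale. How far have the bonds come in bond order?

A: A word on terms: by bond order is meant the Wiberg bond order in the IAO basis, by charge the IAO charge, at B3LYP-D3(BJ)/def2-SVP. The saddle point has C2-N5 with a bond order of 0.55 at the transition state and C4-N1 with a bond order of 0.57. On average the two breaking bonds stand at 42% of their change in bond order, and the analysis assigns a synchronicity of 0.99 at the transition state.

B: What about the rest of the ring?

A: The carbon frame shows C2-C6 with a bond order of 1.27 at the transition state, C9-C4 with a bond order of 1.29 and C6-C9 with a bond order of 1.58. The azo unit stands as N1-N5 with a bond order of 2.38.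

B: What does that say for the place of the saddle point on the path?

A: On that question, the blind forecast that the transition state would be early does not hold: the saddle point is central.

B: Now the energies. By which convention?

A: Throughout, energies are given in electronic energy with zero-point energy at ωB97X-D/def2-TZVP//B3LYP-D3(BJ)/def2-SVP in the gas phase, unless something else is named, and a barrier is counted from the reactant at its lowest located minimum. The products lie at a -39.5 kcal/mol reaction energy in electronic energy with zero-point energy between the separate, relaxed molecules of the two sides at ωB97X-D/def2-TZVP//B3LYP-D3(BJ)/def2-SVP in the gas phase.

B: And the climb?

A: The computed path passes over a barrier in electronic energy with zero-point energy above the reactant at its lowest located minimum at ωB97X-D/def2-TZVP//B3LYP-D3(BJ)/def2-SVP in the gas phase that comes to 15.7 kcal/mol. As to the height, the blind forecast of 28.0 kcal/mol for the barrier in electronic energy with zero-point energy above the reactant at its lowest located minimum at ωB97X-D/def2-TZVP//B3LYP-D3(BJ)/def2-SVP in the gas phase was 12.3 kcal/mol too high.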